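`CC(C)(C)[N+:7]([BH3-:1])=[C:5](C)C>>CC(C)(C)[N:7]([BH2:1])[CH:5](C)C` and `CC(C)[N+:7]([BH3-:1])=[C:5](C)C>>CC(C)[N:7]([BH2:1])[CH:5](C)C`.

Taken from left to right as drawn, each of the two reactions is a hydride shift from boron to carbon in the Lewis adduct of a borane and an imine.

Both reactions are built on the same frame: boron B1 and carbon C5 are each bonded to nitrogen N7, and C5 carries two methyl groups. On the left-hand side of the tert-butyl member and of the isopropyl member, B1 holds three hydrogens, one of them H1, with a formal negative charge on B1 and a formal positive charge on N7. On the right-hand side, B1 holds two hydrogens, C5 holds the former H1, and neither B1 nor N7 carries a formal charge. In both members, the H1-C5 bond forms, the B1-H1 bond breaks, and C5-N7 drops to a single bond. The one group that is changed is the one on N7: tert-butyl in the tert-butyl member, isopropyl in the isopropyl member. On both sides it is attached directly to N7, an atom whose bonds change.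

The same structures, those optimised at B3LYP-D3(BJ)/def2-SVP, are used at both levels; for both members the reaction energy is taken between the reactant and the product, each at its lowest located minimum, right-hand side less left-hand side; lower means more negative or less positive, and a lower member is named only where the two differ by more than 1.0 kcal/mol; neither the kind of energy nor the medium changes: each number is an electronic reaction energy in the gas phase.

Taken at B3LYP-D3(BJ)/def2-SVP, the reaction energy is -30.1 kcal/mol in the tert-butyl member's case and -23.5 kcal/mol in the isopropyl member's: a difference of 6.6 kcal/mol, and the tert-butyl member lies lower.

The tert-butyl member has a reaction energy of -30.2 kcal/mol at ωB97M-V/def2-TZVP, the isopropyl member one of -23.7 kcal/mol; the two differ by 6.5 kcal/mol, with the tert-butyl member the lower.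

On paper, the isopropyl member's reaction forwards and the tert-butyl member's backwards add up to an exchange, whose energy is the isopropyl member's reaction energy less the tert-butyl member's.

From B3LYP-D3(BJ)/def2-SVP to ωB97M-V/def2-TZVP, -0.1 kcal/mol is the shift of the tert-butyl member's reaction energy and -0.2 kcal/mol that of the isopropyl member's; the difference was +6.6 kcal/mol and becomes +6.5 kcal/mol: a change of 0.1 kcal/mol.

Within the class (130 counted pairs from 95 reactions), this change of level shifts a reaction energy by 0.3 kcal/mol and the difference within a pair by 0.3 kcal/mol, median sizes; in eight pairs out of ten the difference changes by at most 0.6 kcal/mol; a lower member is named at B3LYP-D3(BJ)/def2-SVP in 86 pairs; at ωB97M-V/def2-TZVP that member stays lower in 79, gives way in none, and the call is too close in 7; this pair was itself counted for the class.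

If a pair is a new one of this class, the difference at B3LYP-D3(BJ)/def2-SVP is kept as the estimate at ωB97M-V/def2-TZVP, with 0.6 kcal/mol either way covering eight cases out of ten; the ranking is kept in 79 of 86 ranked pairs; in this class one reaction energy alone shifts no more than a difference changes: 0.3 kcal/mol against 0.3 kcal/mol in the median; what is measured is the change of level, not the error of either level.

The rule, applied to this pair, misses by 0.1 kcal/mol, within the 0.6 kcal/mol allowed; the ranking is the same both times: the tert-butyl member lies lower at B3LYP-D3(BJ)/def2-SVP and at ωB97M-V/def2-TZVP.

How often such an estimate holds was counted on some computed cases of the class; for further cases it may hold less often.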